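I start with what the forecaster could see: the two drawn structures, the list of bonds that change, the method and the question. It saw no energy, no length, no bond order.

I read the same drawings. The reactant is `N/[N:3]=[C:1](\N)[O:5][CH2:9]O`. The product is `N[N:3]([C:1](N)=[O:5])[CH2:9]O`. C9 is a methylene carbon with a hydroxyl group on it. In the reactant it hangs on O5. In the product it hangs on N3. O5 and N3 are both bonded to C1. So C9-O5 breaks and C9-N3 forms. The reacting atoms are C9, O5, C1 and N3, a ring of four atoms at the saddle point.

Now the forecaster's line of thought. The forecaster reasoned that a carbon bridging two heteroatoms in so tight a ring would be costly to move. It expected the hydroxyl oxygen on the migrating carbon to steady the positive charge that would build there, and it thought that this would ease the cost. It also expected the product to be the more stable isomer, which should pull the barrier down further. Weighing these, the forecaster guessed a barrier for the shift. For the geometry, it expected both partial bonds to be stretched and nearly equal, and it thought that the forming one would be the slightly longer of the two. The forecaster judged breaking and making to be roughly balanced, so it guessed a central transition state.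

On to the calculation. I take the geometry before anything else. The optimised saddle point has a C9-N3 distance of 2.38 Å at the transition state. For this contact, the forecast of 2.05 Å for C9-N3 came out 0.33 Å too short. The leaving side is next, and I find a C9-O5 distance of 2.09 Å. The forecast of 1.95 Å for C9-O5 came out 0.14 Å too short, which counts as a hit.

How far have the two bonds come? I fix the terms once: bond orders are Wiberg bond orders in the IAO basis and charges are IAO charges, at B3LYP-D3(BJ)/def2-SVP. In these terms C9-N3 has made 24% of its change in bond order at the transition state, and C9-O5 has made 64% of its change in bond order. So breaking is further ahead of making than the forecaster expected when it judged the two roughly balanced. The motion across the saddle point is a single imaginary frequency of 483i cm-1, and within it C9-O5 makes up 90% of the stretching of the two forming and breaking bonds in the imaginary mode. Pooling both bonds, the two forming and breaking bonds have made 44% of their change in bond order on average at the transition state. As to where the saddle point lies on the path, the blind forecast that the transition state would be central holds: this is a central transition state.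

Energy comes at the end. The convention, said once: barriers are counted from the minimum at the reactant end of the path; unless something else is named they are given in electronic energy, in the gas phase, at M06-2X/def2-TZVP//B3LYP-D3(BJ)/def2-SVP. The end points are linked by a reaction energy in electronic energy between the minima at the two ends of the path at M06-2X/def2-TZVP//B3LYP-D3(BJ)/def2-SVP in the gas phase that comes to -22.8 kcal/mol. The climb comes out as a 48.2 kcal/mol barrier in electronic energy above the minimum at the reactant end of the path at M06-2X/def2-TZVP//B3LYP-D3(BJ)/def2-SVP in the gas phase. Set against that value, the blind forecast of 42.0 kcal/mol for the barrier in electronic energy above the minimum at the reactant end of the path at M06-2X/def2-TZVP//B3LYP-D3(BJ)/def2-SVP in the gas phase came out 6.2 kcal/mol too low.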